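The groups flanking the axis come first, beginning with `c1(c[c:2](OC)[c:4]([cH:8]c1)-[c:1]1[cH:7]c([nH]/c(=N/[H])[c:5]1[C:3]#N)-c1ccc(cc1)Br)OC`, molecule A, where a benzene ring carrying methoxy groups is joined through C1-C4 to a nitrogen-containing ring that also holds an imine and a bromophenyl group. Of the four atoms beside the axis of molecule A, C5 bears a cyano group, C7 bears a hydrogen, C2 bears a methoxy group and C8 bears a hydrogen. The second case is `[cH:16]1c(cc[c:15]([C:14]#N)[c:9]1-[c:12]1[cH:11]ccc([c:13]1Cl)Cl)[C@H](OCc1ccc(C#N)cc1)c1cncn1C`, molecule B, in which C9-C12 links a cyano-substituted benzene ring to a benzene ring with chlorines on neighbouring atoms; a stereogenic carbon on the first ring holds a methyl-substituted imidazole and a cyanobenzyl ether. Around C9-C12 of molecule B, C13 bears a chlorine, C11 bears a hydrogen, C15 bears a cyano group and C16 bears a hydrogen. The third is `c1(nc2[c:24]([o:22]1)[c:17]([cH:21]cc2)-[c:23]1[cH:20]cc(OC)c([c:19]1OC)OC)-c1cc2[nH]ccc2cc1`, molecule C, where C17-C23 joins a benzene ring with a run of methoxy groups to the benzene half of a benzoxazole, whose oxazole ring carries an indole. Next to the axis of molecule C, C24 belongs to a fused ring, C21 bears a hydrogen, C19 bears a methoxy group and C20 bears a hydrogen. In each the step is a turn around the bond linking two aromatic rings, through the flat form. How do the barriers rank across this set? Both energies and geometries were computed with a neural network potential, OrbMol v2. In the first case, the path can be followed edge by edge. At the saddle point C5 of molecule A faces C8 and C7 faces C2. The twist about C1-C4 of molecule A goes from about 55° before the turn to 0° at the saddle point and to about 55° after the turn. On the edge where C5 of molecule A faces C8, the closest contact at the saddle point is C3···H8 at 2.05 Å. The potential stands in for ωB97M-V in def2-TZVPD. The second case follows the same sequence of points. Going through the plane brings C15 of molecule B past C11 and C16 past C13. Before the turn the twist of one ring against the other of molecule B is about 60°, at the saddle point 0°, after the turn about 60°. On the edge where C15 of molecule B faces C11, the closest contact at the transition state is C14···H11 at 2.02 Å. In the third case, the fused ring brings its oxygen, O22, which is bonded to C24, to the edge of the axis. At the saddle point C24 of molecule C faces C20 and C21 faces C19. Before the turn the twist of one ring against the other of molecule C is about 45°, at the saddle point 4°, after the turn about 50°. On the edge where C24 of molecule C faces C20, the closest contact at the transition state is O22···H20 at 2.06 Å. Counting starts at the first minimum, in gas-phase electronic energy. The computation gives a 9.6 kcal/mol barrier for molecule A and a climb of 14.8 kcal/mol to the saddle point for molecule B. The third path has a barrier of 4.4 kcal/mol for molecule C. One starting conformer of each molecule was followed. The end minus the start of molecule A comes to 0.2 kcal/mol, and the two count as level; the end minus the start of molecule B comes to 0.2 kcal/mol, and the two count as level. Counted from the start, the final form of molecule C is 1.1 kcal/mol higher. The barriers rise in the order molecule C, molecule A, molecule B. The three values then stand beside the neighbours listed at the outset. A single saddle point was located in each molecule, and more may exist. The rings and substituents away from each axis also belong to the comparison. These are different molecules, so a gap in barrier need not come from the axis alone.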